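`COC(=O)C[C:5](=[CH2:7])[CH2:2][S@@:8](C)=[O:6]>>COC(=O)C[C:5]([CH2:7][O:6][S:8]C)=[CH2:2]`

`C[S@@:8]([CH2:2][C:5](c1cccc(F)c1)=[CH2:7])=[O:6]>>C[S:8][O:6][CH2:7][C:5](c1cccc(F)c1)=[CH2:2]`

The two reactions drawn here belong to one class: read from left to right, each is a [2,3]-sigmatropic rearrangement of an allylic sulfoxide or selenoxide (the Mislow-Evans type).

Same in the (methoxycarbonyl)methyl member and the 3-fluorophenyl member: each starts as a methyl sulfoxide, with S8 bearing O6, a methyl group and the methylene carbon C2. C2 is attached to the alkene carbon C5, and C5 is double-bonded to the terminal methylene carbon C7. So C2, C5 and C7 make an allyl chain with sulfur on one end. In both reactions C7-O6 forms and C2-S8 breaks. C7-C5 drops to a single bond, C5-C2 rises to a double bond, and S8-O6 drops to a single bond. At the transition state the reacting atoms C2, C5, C7, O6 and S8 form a ring of five atoms.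

The one changed group sits on C5, the middle atom of the allyl chain. No bond to C5 forms or breaks, but it stands next to C2 and C7, the two carbons where bonds are made and broken. In the (methoxycarbonyl)methyl member that group is a methylene carrying a methyl ester. In the 3-fluorophenyl member it is a benzene ring joined directly to C5, with fluorine meta to that junction. Each product is an allylic methyl sulfenate ester: C7 carries O6, O6 carries S8, S8 carries its methyl group, and C2 is now the terminal methylene of the alkene.

The two barriers have one kind of zero: the reactant at its lowest located minimum; the numbers compared are barriers at B3LYP-D3(BJ)/def2-SVP in the gas phase; gaps of 1.0 kcal/mol or less are left uncalled; no structure is optimised anew for the other kind of energy: geometries and harmonic frequencies are those of B3LYP-D3(BJ)/def2-SVP; for the free energies every molecule counts as an ideal gas at 1 atm and 298.15 K.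

In electronic energy the calculation gives 15.8 kcal/mol for the (methoxycarbonyl)methyl member and 12.2 kcal/mol for the 3-fluorophenyl member, a gap of 3.6 kcal/mol with the 3-fluorophenyl member as the lower.

The (methoxycarbonyl)methyl member comes to a barrier of 16.2 kcal/mol in free energy, the 3-fluorophenyl member to one of 12.1 kcal/mol; the 3-fluorophenyl member's is the lower by 4.1 kcal/mol.

The barriers move by +0.4 kcal/mol for the (methoxycarbonyl)methyl member and by -0.1 kcal/mol for the 3-fluorophenyl member between electronic energy and free energy; the 3-fluorophenyl member's barrier less the (methoxycarbonyl)methyl member's makes a gap of -3.6 kcal/mol before the change and of -4.1 kcal/mol after, a move of 0.5 kcal/mol.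

Taking the counted pairs of the class together, 156 pairs of 125 reactions, the same change of the kind of energy moves a barrier by 0.3 kcal/mol in the median and a pair's gap by 0.4 kcal/mol, sizes without sign; eight of ten gaps move by 0.9 kcal/mol or less; counted over the 86 pairs whose gap is called in electronic energy: the same order in free energy in 76, the other order in none, too close to call in 10; the count holds this pair too.

When a further pair of the class is taken up, carry the gap over from electronic energy to free energy unchanged and allow 0.9 kcal/mol, which covers eight cases of ten; a barrier by itself moves by 0.3 kcal/mol in the median, no further than a gap (0.4 kcal/mol); these numbers are on the change of the kind of energy alone, not on how true the harmonic treatment is.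

Here the gap moves by 0.5 kcal/mol and so lies within the 0.9 kcal/mol that eight of ten keep; the 3-fluorophenyl member has the lower barrier in electronic energy and in free energy alike: the order holds.

How often such an estimate holds was counted on some computed cases of the class; for further cases it may hold less often.

On the same geometries the more reliable ωB97M-V/def2-TZVP gives electronic barriers of 29.9 kcal/mol for the (methoxycarbonyl)methyl member and 24.9 kcal/mol for the 3-fluorophenyl member.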